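Looking at `C[CH:5]1[C:3](=O)[O:4][CH2:6]1>>C[CH:5]=[CH2:6].O=[C:3]=[O:4]`, the groups on the reacting atoms read straight off: C5 carries a methyl group and one hydrogen, C6 is a methylene carbon, C3 is a carbonyl carbon with its doubly bonded oxygen, and O4 is the ring oxygen between C3 and C6. The class of this step gathers steps that start from one molecule, drawn from two public data sets and recomputed alike, in each of which, as here, a carbon-carbon bond breaks, a carbon-oxygen bond breaks, a carbon-carbon single bond becomes a double bond and a carbon-oxygen single bond becomes a double bond. In the steps of one class the same bonds change and the same ones share an atom; the members have at most 9 non-hydrogen atoms. The reactant is a beta-lactone, a four-membered ring whose members run C3, O4, C6, C5 and back to C3. The methyl-bearing carbon is alpha to the carbonyl. Two ring bonds break, C5-C3 and C6-O4, and these two share no atom. C5-C6 rises to a double bond: that is the new bond of propene, `[CH2:6]=[CH:5]C`, where C5 now bears the methyl group, one hydrogen and the double bond, and C6 is a terminal methylene. C3-O4 rises to a double bond: that is the second double bond at C3 in carbon dioxide, `O=[C:3]=[O:4]`, where C3 now bears only the two oxygens. At the saddle point the reacting atoms form a ring of four atoms. Electronic energies in the gas phase, barriers from the minimum at the reactant end of the path; both levels on geometries from B3LYP-D3(BJ)/def2-SVP. 40.7 kcal/mol at B3LYP-D3(BJ)/def2-SVP, 44.6 kcal/mol at ωB97M-V/def2-TZVP: this step's barrier moves by +3.9 kcal/mol between the two. Over 99 steps of the class, computed alike, that change has a median of +3.8 kcal/mol; its middle eight tenths run from +1.7 kcal/mol to +5.4 kcal/mol: this step lies inside that span. Take the barrier at B3LYP-D3(BJ)/def2-SVP of a next step computed alike and add the median of its class; the barrier at ωB97M-V/def2-TZVP should lie within 2.1 kcal/mol of that: in the class itself that held for eight of ten or more of the steps. With nothing added this step's barriers at B3LYP-D3(BJ)/def2-SVP and at ωB97M-V/def2-TZVP lie 3.9 kcal/mol apart; once the median is added the distance is 0.1 kcal/mol (the sum: 44.5 kcal/mol): within the allowance. This step is one of the 99 steps counted.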